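In `C[Se@@:1](=[O:5])[CH2:9][CH2:4]c1ccoc1>>C[Se:1][OH:5].c1cc([CH:4]=[CH2:9])co1` one bond has to be made, H4-O5, and two have to be broken, H4-C4 and C9-Se1. The step drawn here, read from left to right, is a selenoxide syn elimination. The reactant is a single molecule, `C[Se@@:1](=[O:5])[CH2:9][CH2:4]c1ccoc1`. Its selenium atom, Se1, is a stereocentre as drawn and carries three groups: a methyl group, the oxygen O5 through a double bond, and the methylene carbon C9. The methyl group stands outside the bonds that change. C9 bears two hydrogens and is joined to a second methylene carbon, C4, and this two-carbon chain links selenium to the ring. C4 bears the furan ring, a five-membered ring of four carbons and one oxygen, and two hydrogens, one of them named H4. The ring is attached through a carbon that has no bond to the ring oxygen. The reacting atoms stand in one connected chain: O5 on Se1, Se1 on C9, C9 on C4, and H4 on C4. H4 and O5 are the two ends of that chain, and both belong to the same molecule. H4 therefore moves within the molecule, and no second reagent takes part. Two molecules leave the step. In `C[Se:1][OH:5]`, Se1-O5 drops to a single bond: O5 bears the former H4 and Se1, and Se1 bears O5 and the methyl group. In `[CH2:9]=[CH:4]c1ccoc1`, C4-C9 rises to a double bond: C9 is now a methylene end, and C4 bears one hydrogen and the furan ring, drawn unchanged. Barriers from the reactant at its lowest located minimum, in electronic energy, in the gas phase, on geometries optimised at B3LYP-D3(BJ)/def2-SVP. 19.6 kcal/mol at B3LYP-D3(BJ)/def2-SVP, 21.6 kcal/mol at B3LYP-D3(BJ)/def2-TZVP: this step's barrier moves by +2.0 kcal/mol between the two. Of its class 35 steps are computed alike: for them that move has a median of +2.8 kcal/mol, and eight of ten lie between +1.9 kcal/mol and +3.3 kcal/mol: this step lies inside that span. In eight of ten or more of these steps the class's median, added to the barrier at B3LYP-D3(BJ)/def2-SVP, gave the barrier at B3LYP-D3(BJ)/def2-TZVP to within 0.9 kcal/mol: on a next step of the class computed alike allow for that much. This step's own sum, 22.4 kcal/mol, misses its barrier at B3LYP-D3(BJ)/def2-TZVP by 0.8 kcal/mol: within the allowance; taken as it is, the barrier at B3LYP-D3(BJ)/def2-SVP misses that at B3LYP-D3(BJ)/def2-TZVP by 2.0 kcal/mol; this step is one of the 35 steps counted.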